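Here is the page: `Cl[C:7]([CH:1]=[C:3]=[O:10])=[O:4].FC(F)(F)[CH:2]=[O:9]>>FC(F)(F)[C@@H:2]1[O:4][C:7](Cl)=[CH:1][C:3](=[O:10])[O:9]1`. The forecaster thought of the chain O4-C7-C1-C3 meeting the two-atom carbonyl C2-O9. As drawn, from left to right, this step is a [4+2] cycloaddition of an alpha-oxoketene with a carbonyl compound to a 1,3-dioxin-4-one. Partner A is `[O:10]=[C:3]=[CH:1][C:7](=[O:4])Cl`, which bears C1, C3, O4, C7 and O10, and partner B is `[O:9]=[CH:2]C(F)(F)F`, which bears C2 and O9.

I read the drawing before anything else. C7 is joined to chlorine, O4 and C1. C2 bears the trifluoromethyl group. Two bonds form: O4-C2 and C3-O9. C2-O9 drops to a single bond. O4-C7 drops to a single bond. C1-C3 drops to a single bond. C7-C1 rises to a double bond. The product has a six-membered ring. That is the drawn change. I am done with the drawing.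

Now the forecast, one thought at a time. The forecaster reasoned that the chlorine on C7 and the ketene oxygen O10 would make C3 strongly electrophilic. It reasoned that O9 would begin bonding there first. The forecaster thought that the trifluoromethyl group would make C2 unusually electrophilic. It thought that the same group would leave O9 less nucleophilic. That should slow the approach of O9 somewhat. It should also strongly favour the closing of O4-C2. The forecaster concluded that C3-O9 would be the shorter forming bond at the transition state. O4-C2 was expected to be the longer one. The forecaster argued that the in-plane orbitals at C3 and the lone pair on O4 should keep the barrier low. It reasoned that two activated partners and an exothermic closure should give a low barrier from the complex. The forecaster concluded that the transition state should sit early, with both forming bonds still long.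

Now I open the calculation. I want the lengths, then the look of the saddle point, then the energies. I take them in that order and I do not jump ahead.

The optimised structure has O4-C2 measuring 1.95 Å at the transition state. The forecast of 2.15 Å for O4-C2 is 0.20 Å longer than the calculated value. I go to the other new bond. The same structure has C3-O9 measuring 1.95 Å. The forecast of 1.90 Å for C3-O9 is 0.05 Å shorter than the calculated value and counts as a hit. I set the two side by side. O4-C2 at the transition state, 1.95 Å, and C3-O9, 1.95 Å, are about the same. For a yardstick I take O4-C2 measuring 1.42 Å at the product end of the path and C3-O9 measuring 1.40 Å.

I turn now to bonding. Charges are IAO charges and bond orders are Wiberg bond orders in the IAO basis, at B3LYP-D3(BJ)/def2-SVP. How far has each new bond come? The new bonds come with an O4-C2 bond order of 0.31 at the transition state and a C3-O9 bond order of 0.30. O4-C2 has covered 32% of the way to its product bond order, and C3-O9 has covered 31% of the way to its product bond order. On average the two forming bonds stand at 31% of their change in bond order. On the position of this saddle point: the blind forecast that the transition state would be early holds: this is an early transition state.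

I stay with the same structure and ask about timing. At the transition state, O4-C2 and C3-O9 are about equally far along. The structure comes with a synchronicity of 0.98 at the transition state. Along the path O4-C2 and C3-O9 change together, and the path has a single stage.

What about the bonds already drawn? The chain gives a C7-C1 bond order of 1.30 at the transition state, an O4-C7 bond order of 1.55 and a C1-C3 bond order of 1.36. The two remaining carbonyl bonds give a C2-O9 bond order of 1.59 and an O10-C3 bond order of 2.07.

Two atoms deserve a look of their own. C3 shows a charge of 0.52 e on C3 at the reactant end of the path and a charge of 0.51 e on C3 at the transition state. O9 shows a charge of -0.35 e on O9 at the reactant end of the path and a charge of -0.40 e on O9 at the transition state.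

Energy comes last. I have kept it for the end on purpose. Unless something else is named, an energy here is an electronic energy at ωB97M-V/def2-TZVP on geometries from B3LYP-D3(BJ)/def2-SVP in the gas phase, and a barrier is counted from the complex of the two partners. What do the partners pay to reach the saddle point? The electronic distortion energy of partner A at B3LYP-D3(BJ)/def2-SVP in the gas phase, 16.5 kcal/mol, is larger than that of partner B, 6.7 kcal/mol. Against that cost stands an electronic interaction energy of -22.4 kcal/mol between the two distorted partners at the transition state at B3LYP-D3(BJ)/def2-SVP in the gas phase. Where does the path end? Next comes a -17.2 kcal/mol reaction energy in electronic energy between the minima at the two ends of the path at ωB97M-V/def2-TZVP//B3LYP-D3(BJ)/def2-SVP in the gas phase. Now the one number I have been walking toward. The step comes with a barrier in electronic energy above the complex of the two partners at ωB97M-V/def2-TZVP//B3LYP-D3(BJ)/def2-SVP in the gas phase that comes to 11.0 kcal/mol. The blind forecast of 11.0 kcal/mol for the barrier in electronic energy above the complex of the two partners at ωB97M-V/def2-TZVP//B3LYP-D3(BJ)/def2-SVP in the gas phase is exactly the calculated value and counts as a hit.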